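Which groups sit on the reacting atoms of `O=[C:6]=[CH2:7].CCO[CH:3]=[CH2:9]>>CCO[C@@H:3]1[C:6](=O)[CH2:7][CH2:9]1`? In the ketene, C6 carries a doubly bonded oxygen and a double bond to the methylene end C7. In the ethyl vinyl ether, C3 bears the ethoxy group and one hydrogen, and its double bond leads to the methylene end C9.

The step drawn here, read from left to right, is a [2+2] cycloaddition of a ketene with an alkene to a cyclobutanone.

Which bonds change, and between which atoms? C7-C9 forms and joins the two methylene ends. C6-C3 forms and joins the carbonyl carbon of the ketene to the carbon that bears the ethoxy group. C7-C6 drops to a single bond, and C3-C9 drops to a single bond.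

What is new in the product? It holds a four-membered ring, in which C6 is now a ring carbonyl carbon and its neighbour C3, a stereocentre as drawn, bears the ethoxy group.

Barriers from the separated molecules, in electronic energy, in the gas phase, on geometries optimised at B3LYP-D3(BJ)/def2-SVP.

From B3LYP-D3(BJ)/def2-SVP to B3LYP-D3(BJ)/def2-TZVP this step's barrier goes from 32.4 kcal/mol to 35.9 kcal/mol: by +3.5 kcal/mol. That move has a median of +2.8 kcal/mol in its class (76 steps computed alike) and runs from +2.0 kcal/mol to +4.0 kcal/mol in eight of ten: this step lies inside that span. An estimate for a next step of the class computed alike: its barrier at B3LYP-D3(BJ)/def2-SVP and the class's median on top, 1.2 kcal/mol either way, for the barrier at B3LYP-D3(BJ)/def2-TZVP; eight of ten or more of the counted steps bear that out. For this step the sum of 32.4 kcal/mol and the median is 35.2 kcal/mol; the barrier at B3LYP-D3(BJ)/def2-TZVP is 35.9 kcal/mol, 0.7 kcal/mol away, within the allowance; without the median the distance is 3.5 kcal/mol. This step belongs to the 76 steps counted.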